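`C[C:7](C#N)=[N+:9]=[N-:3].N#C[C:4]#[CH:6]`

Let us draw the ring on the board: five atoms, C7, N9, N3, C4 and C6, and every bond that changes lies among them. Three of these atoms come from one partner, `C[C:7](C#N)=[N+:9]=[N-:3]`. There C7 carries a methyl group and a cyano group and is joined by a double bond to N9, which bears the formal positive charge; N9 in turn is joined by a double bond to the terminal N3, which bears the formal negative charge. The other two atoms come from `N#C[C:4]#[CH:6]`, where C4 holds a cyano group, C6 holds a hydrogen, and a triple bond links them.

The product is `C[C@@:7]1(C#N)[N:9]=[N:3][C:4](C#N)=[CH:6]1`. We read the changes straight off the drawings. C7-C6 forms, and so does N3-C4, and with these two new bonds the ring closes. C7-N9 drops to a single bond. The bond C6-C4 goes from triple to double as drawn. C7 ends with four single bonds, to the methyl group, the cyano group, N9 and C6, so it becomes a stereocentre.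

What do we want to know? How high is the barrier? Where on the path does the transition state lie? And do the two new bonds, one between two carbons and one between nitrogen and carbon, close side by side, or one after the other?

We need conventions for the walk along the path. For the energies, unless something else is named, an energy here is an electronic energy at B3LYP-D3(BJ)/def2-SVP in the gas phase, and a barrier is counted from the complex of the two partners. For the bonds, the bond orders are of Wiberg's kind, in the IAO basis.

We start at the reactant end and look at the two gaps that have to close, from C7 across to C6 and from N3 across to C4. In the calculation, at 1% of the stretch of the path in which the bonds change the electronic energy at B3LYP-D3(BJ)/def2-SVP in the gas phase is 8.7 kcal/mol above the complex of the two partners, with C7-C6 at 2.55 Å (bond order 0.07), N3-C4 at 2.72 Å (0.04).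

Next we look for the top of the profile. The computed path answers that the transition state lies at 31% of the stretch of the path in which the bonds change. Its height comes out as a barrier of 16.6 kcal/mol in electronic energy above the complex of the two partners at B3LYP-D3(BJ)/def2-SVP in the gas phase. On the same geometry, the second method gives a barrier of 18.4 kcal/mol in electronic energy above the complex of the two partners at ωB97M-V/def2-TZVP//B3LYP-D3(BJ)/def2-SVP in the gas phase.

Now the question of sequence, for which we keep our eyes on the same two contacts while we move on over the top. As for the order, along the path N3-C4 lags behind C7-C6. Each bond has its own marker on the path: C7-C6 reaches half of its change at 41% of the stretch of the path in which the bonds change, and N3-C4 reaches half of its change at 60% of that stretch.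

What remains is the product end, where we ask how the two ring bonds and the energy stand once the five atoms are tied up. At 97% of the stretch of the path in which the bonds change the electronic energy at B3LYP-D3(BJ)/def2-SVP in the gas phase is 30.9 kcal/mol below the complex of the two partners, with C7-C6 at 1.54 Å (bond order 0.97), N3-C4 at 1.60 Å (0.92).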